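At the reactant end of the path, before any bond has started to change, there is one neutral molecule, the acetate ester `CC(=O)O[C@H](C)c1ccc(C#N)cc1`. The whole step is drawn as `C[C:4](=[O:9])[O:2][C@@H:1](c1ccc(C#N)cc1)[CH3:7]>>C[C:4]([OH:9])=[O:2].N#Cc1ccc([CH:1]=[CH2:7])cc1`. The step drawn here, read from left to right, is an ester pyrolysis (syn elimination of an acid from a carboxylic or carbonic ester).

In the ester, C4 is the carbonyl carbon: it carries a methyl group, a double bond to O9 and a single bond to O2. O2 links this acyl part to C1. As drawn, C1 is a stereocentre, and its four substituents are O2, one hydrogen, C7 and a benzene ring. That ring bears a cyano group on the carbon opposite the one attached to C1. C7 is a methyl carbon, and H7 is one of its three hydrogens. At the reacting atoms, then, the ester bears the aryl group on C1, hydrogens alone on C7 beyond its bond to C1, and the methyl group on C4.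

One bond forms and two break. H7-C7 breaks and the new bond H7-O9 forms, which passes the hydrogen from carbon to the carbonyl oxygen within the one molecule. C1-O2 breaks, and this cuts the link between the acyl part and the part that carries the ring. Three further bonds change their order in the same step: C7-C1 rises to a double bond, O2-C4 rises to a double bond, and C4-O9 drops to a single bond. The two oxygens thereby exchange their roles: O9, the carbonyl oxygen of the ester, ends as the hydroxyl oxygen of the acid, and O2, the ester oxygen, ends as its carbonyl oxygen.

The products are two separate molecules, acetic acid `C[C:4](=[O:2])[OH:9]` and the cyano-substituted styrene `[CH2:7]=[CH:1]c1ccc(C#N)cc1`. In the styrene, C7 is the methylene end of the vinyl group and C1 is the vinyl carbon that carries the ring, and neither product has a stereocentre. The cyano group, the benzene ring and the methyl group on C4 stand in the products as they stand in the ester. At the saddle point the reacting atoms form a ring of six atoms, running from C7 through H7, O9, C4, O2 and C1 back to C7.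

Energies are electronic, at B3LYP-D3(BJ)/def2-SVP in the gas phase, counted from the minimum at the reactant end of the path; how far a bond has come means the share made of its change in Wiberg bond order between the path's two ends. This step's barrier is 41.9 kcal/mol and its reaction energy +8.6 kcal/mol. The saddle point has H7-O9 at 1.37 Å (bond order 0.32), H7-C7 at 1.28 Å (bond order 0.52) and C1-O2 at 2.11 Å (bond order 0.30). 51%: so far, on the mean, the three forming and breaking bonds have come at the saddle point; over 68 steps of the class, computed alike, the median is 53%, and the middle eight tenths run from 50% to 55%: this step lies at the lower edge of that span, within a point of its end. Halved at the median of their reaction energies, +9.2 kcal/mol, these steps show a median of 52% at the saddle points of the less uphill half and of 54% in the other half: 2 points apart, the less uphill half the less far along, but step by step the tie is weak (a correlation of +0.36 between reaction energy and progress; under +0.50): in this class the two halves do not part clearly; this step is of the less uphill half. Its class beside two others computed alike, in the order of their median reaction energies; each gives that median and the median of how far the bonds have come at the saddle points: 31 steps of the kind a gas-phase insertion of a singlet carbene into the O-H bond of a single alcohol molecule: -60.7 kcal/mol, 59%; 68 steps of the kind a [2+2] cycloaddition of two ketenes to a cyclobutane-1,3-dione: -27.8 kcal/mol, 39%; this step's own class, 68 steps: +9.2 kcal/mol, 53%. Within 3 points of the median of this step's class: there lie eight of ten or more of its steps, and so much a next step of the class has to allow for.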